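Bonds to sort out in `COC=[C:4]=[O:9].O=[C:2]=[CH:5]C(F)(F)F>>CO/C=[C:4]1/[O:9][C:2](=O)[C@H:5]1C(F)(F)F`: C5-C4 and C2-O9 are the new ones, C5-C2 and C4-O9 the ones that change.

The step drawn here, read from left to right, is a [2+2] cycloaddition of two ketenes to a 4-alkylidene beta-lactone (the diketene type).

Left partner, `COC=[C:4]=[O:9]`: a ketene, with its two adjacent double bonds running from the carbon that bears the methoxy group, through C4, to O9. So C4 is the central ketene carbon and O9 is the oxygen of that ketene. C4 carries no hydrogen; its neighbours are O9 and the carbon holding the methoxy group and one hydrogen, so the methoxy oxygen stands one atom away from C4.

Right partner, `O=[C:2]=[CH:5]C(F)(F)F`: also a ketene. C2 is its central carbon, doubly bonded to C5 and to an oxygen with no label. C5 is the terminal carbon, with one hydrogen and the trifluoromethyl group on it.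

Now the connections. C5-C4 forms: a new carbon-carbon bond from the terminal carbon of one ketene to the central carbon of the other. C2-O9 forms: a new carbon-oxygen bond from the central carbon of the second ketene to the oxygen of the first. C5-C2 drops to a single bond. C4-O9 drops to a single bond. Two bonds form, and every link present in the partners survives into the product.

Product, `CO/C=[C:4]1/[O:9][C:2](=O)[C@H:5]1C(F)(F)F`. C4, O9, C2 and C5 make a four-membered ring, going round as C4 to O9, O9 to C2, C2 to C5, C5 to C4. C2 keeps its double bond to the unlabelled oxygen, so C2 is the lactone carbonyl carbon and O9 the ring oxygen. C4 keeps its double bond to the carbon bearing the methoxy group, and that double bond now stands outside the ring: this is the alkylidene of the class name. C5 ends as a saturated ring carbon with four different neighbours (hydrogen, the trifluoromethyl group, C2 and C4), and it is drawn as a stereocentre. As drawn, the methoxy group and the trifluoromethyl group come through unchanged, the first one atom away from C4, the second directly on C5. The four bonds in question all lie among C2, C4, C5 and O9.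

How far a bond has come means the share that it has made of its change in Wiberg bond order between the path's two ends; energies are electronic, at B3LYP-D3(BJ)/def2-SVP, in the gas phase, counted from the complex of the two partners. 24.9 kcal/mol is the barrier, -28.8 kcal/mol the reaction energy. The saddle point in numbers: C5-C4 1.73 Å (bond order 0.62) and C2-O9 2.40 Å (bond order 0.14). 38%: so far, on the mean, the two forming bonds have come at the saddle point; over 251 steps of the class, computed alike, the median is 33%, and the middle eight tenths run from 26% to 44%: this step lies inside that span. Up to a reaction energy of -30.8 kcal/mol, their median, these steps make up the more downhill half, with saddle points at a median of 28%; the other half at 39%: in this class the bonds have come less far at the saddle points of the more downhill steps; this step is of the less downhill half. The 87 classes computed alike, cut in three by their median reaction energies: in the most downhill third (-107.9 kcal/mol to -31.5 kcal/mol) the classes' saddle points lie at a median of 27%, in the middle third at 39%, in the third at the uphill end (-9.5 kcal/mol to +39.7 kcal/mol) at 51%; this step's class, at -30.8 kcal/mol, is of the middle third; for related steps textbooks know this direction, the more downhill the earlier the saddle point, as the Hammond postulate. Of every 100 steps of this step's class 97 have the bond in C5-C4's place further along at the saddle point, 0 the one in C2-O9's place, and in 3 the two are level or no call can be made; in this step C5-C4 is the further along. Eight of ten or more of the steps of this step's class keep within 11 points of its median; allow for as much on a next step of the class; less far the more downhill that next step is.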